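Which bonds have to be made and broken can be read straight off the drawing: `O=[C:8]=[CH:3]/[CH:6]=[CH:2]\[CH:1]=[CH:7]\C(F)(F)F>>O=[C:8]1[CH:3]=[CH:6][CH:2]=[CH:1][C@@H:7]1C(F)(F)F`. As drawn, from left to right, this step is a six-electron ring closure of a dienylketene to a cyclohexa-2,4-dienone. One bond forms, C8-C7, and it joins the two ends of the open chain; none breaks. Each of C8-C3, C6-C2 and C1-C7 drops to a single bond. Each of C3-C6 and C2-C1 rises to a double bond. In the starting molecule, C8 is the ketene carbon: it carries the oxygen and is double-bonded to C3. C3, C6, C2 and C1 each carry one hydrogen. C7, at the other end of the chain, carries one hydrogen and the trifluoromethyl group. What is new in the product is a six-membered carbon ring with a ketone in it. The carbonyl carbon C8 now has C7 as its ring neighbour, and C7 has become a saturated ring carbon that holds its hydrogen and the trifluoromethyl group beside the carbonyl. That carbon is a stereocentre, drawn as one enantiomer. On geometries from B3LYP-D3(BJ)/def2-SVP throughout: electronic energies in the gas phase, with barriers from the minimum at the reactant end of the path. This step's barrier is 8.0 kcal/mol at B3LYP-D3(BJ)/def2-SVP and 9.5 kcal/mol at B3LYP-D3(BJ)/def2-TZVP: it moves by +1.5 kcal/mol. Its class, 62 steps computed alike, has a median of +1.0 kcal/mol for that change, with eight of ten from +0.8 kcal/mol to +1.2 kcal/mol: this step lies over the upper end of that span. Take the barrier at B3LYP-D3(BJ)/def2-SVP of a next step computed alike and add the median of its class; the barrier at B3LYP-D3(BJ)/def2-TZVP should lie within 0.2 kcal/mol of that: eight of ten or more of the counted steps lay inside. 1.5 kcal/mol is this step's miss with nothing added, 0.5 kcal/mol its miss with the median added (8.0 kcal/mol gives 9.0 kcal/mol, against 9.5 kcal/mol at B3LYP-D3(BJ)/def2-TZVP); the second is outside the allowance. This step is itself among the 62 steps counted.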